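Here is the problem I set myself. Take the reaction `CC(NO)[CH:9](N)[CH2:7][NH2:4]>>[NH2+:4]=[CH-:7].CC(NO)[CH2:9]N`. How high is the barrier, and what are the lengths of C9-H7, C7-H7 and C9-C7 at the transition state? The level is B3LYP-D3/TZVP in the gas phase and the energies are given in electronic energy, unless something else is named; a barrier is counted from the reactant as the data set optimised it on its own. The saddle point and the energies, at B3LYP-D3/TZVP, come from the RGD1 data set, which assigned the saddle point to this reaction with a trained classifier and reports no path followed from it at a DFT level; ours, on the data set's geometries, are the bond orders and charges, at B3LYP-D3(BJ)/def2-SVP.

I read the structures. In the reactant, C7 is a methylene carbon. It carries the amino nitrogen N4, the hydrogen H7 and a bond to C9. C9 carries its own amino group and the remainder of the chain. In the products I see two molecules. One holds only C7 and N4, drawn with a double bond, a positive formal charge on N4 and a negative one on C7. The other keeps the chain, and C9 now carries the former H7.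

So I list the changes. C9-C7 breaks. C7-H7 breaks. C9-H7 forms. That makes three bonds drawn as changing. The atoms involved are C9, C7 and H7, so the reacting atoms form a ring of three atoms at the transition state. I commit to that.

Now the geometry. Where does H7 sit between its two carbons, and how wide is the gap between C9 and C7? The calculation gives lengths of 1.53 Å for C9-H7 and 1.19 Å for C7-H7 and 2.42 Å for C9-C7 at the transition state.

Next question: how far has each bond changed at the saddle point? I need a measure, and the bond orders are of Wiberg's kind, in the IAO basis and the charges are IAO charges, at B3LYP-D3(BJ)/def2-SVP on the data set's geometries. For the carbon-carbon bond, C9-C7 has made 52% of its change in bond order at the transition state. For the two bonds to hydrogen, C9-H7 has made 28% of its change in bond order, and C7-H7 has made 28% of its change in bond order. On the comparison with the carbon-carbon bond: C9-C7 is further along than C9-H7 at the transition state, and C9-C7 is further along than C7-H7 at the transition state.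

What about the bond to nitrogen, which is drawn single in the reactant and double in the product? The calculation gives a bond order of 1.40 for C7-N4 at the transition state.

Where does the saddle point stand overall? On average, the three forming and breaking bonds have made 36% of their change in bond order on average, and the saddle point is early.

Now the energies. How high is the climb? The calculation gives a 73.7 kcal/mol barrier in electronic energy at B3LYP-D3/TZVP in the gas phase (above the reactant as the data set optimised it on its own). Where do the two products lie? The calculation gives a 56.8 kcal/mol reaction energy in electronic energy at B3LYP-D3/TZVP in the gas phase (between the molecules of the two sides, each as the data set optimised it on its own). And the way back? For that the calculation gives a 16.9 kcal/mol reverse barrier in electronic energy at B3LYP-D3/TZVP in the gas phase (above the separate products, each as the data set optimised it on its own).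

In short: a barrier of 73.7 kcal/mol in electronic energy at B3LYP-D3/TZVP in the gas phase (above the reactant as the data set optimised it on its own); C9-H7 at 1.53 Å and C7-H7 at 1.19 Å and C9-C7 at 2.42 Å at the transition state.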